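You start where the forecaster started. It saw the two structures, the bonds that change, the level and the medium, and it saw no number of the calculation. What stayed hidden from it? Every energy, every length and every charge. Here is the step as drawn: `C/[CH:7]=[CH:5]/[CH:8]=[CH:4]/C.CC(=O)[C:3]#[CH:9]>>CC(=O)[C:3]1=[CH:9][C@@H:7](C)[CH:5]=[CH:8][C@H:4]1C`.

The step drawn here, read from left to right, is a Diels-Alder reaction with an alkyne as the dienophile.

Turning an acyl group about its bond to the alkyne carbon can give more than one saddle point, and only one of them is given here, so its barrier is not shown to be the lowest; in a check of twelve reactions of ester and ketone alkynes (b3lyp-d3bj with def2-svp, three starts each, one group turned) two or three were found, the next about as high as the lowest on ten.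

Partner A is `C/[CH:7]=[CH:5]/[CH:8]=[CH:4]/C`, which bears C4, C5, C7 and C8, and partner B is `[CH:9]#[C:3]C(C)=O`, which bears C3 and C9. Read the drawing with me. C7 and C4 each carry a methyl group, and C3 carries the ketone. C7-C9 and C4-C3 form, and a six-membered ring closes. C5-C8 rises to a double bond, C7-C5 and C8-C4 each drop to a single bond, and C9-C3 goes from triple to double.

What would you expect from these drawings alone? The forecaster reasoned that the ketone would leave the triple bond electron-poor and polarized. It expected C9 to be the more electrophilic end. It expected the C3 end to trail, because negative character would be delocalized into the carbonyl. It reasoned that with one methyl group at each end of the diene, any gap between the two new bonds should come from the alkyne alone. It guessed that C7-C9 would be clearly shorter than C4-C3 at the transition state.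

And how far along the path should that transition state lie? The forecaster expected the forming bonds to be still long there. It expected the carbon frameworks to have only begun to pyramidalize, which would place the transition state on the early side.

How high should the barrier be? The forecaster expected the methyl groups to raise the electron density of the diene. It thought the diene would first have to reach its cis-like conformation. It judged that an alkyne would be a somewhat less eager dienophile than a comparable alkene. It reasoned that bringing two molecules together would cost entropy, and it expected the free energy of activation to lie above the enthalpic barrier.

Now turn to the calculation. It locates a saddle point with a single imaginary frequency of 407i cm-1, and the path has a single stage. How long is the first forming bond? Two points on the path frame it: a C7-C9 distance of 1.50 Å at the product end of the path and a C7-C9 distance of 2.04 Å at the transition state. The forecast of 2.18 Å for C7-C9 turned out 0.14 Å too long, which counts as a hit.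

And the second forming bond? Its two points are a C4-C3 distance of 1.51 Å at the product end of the path and a C4-C3 distance of 2.62 Å at the transition state. The forecast of 2.42 Å for C4-C3 turned out 0.20 Å too short.

For the next question you need a convention. The bond orders are of Wiberg's kind, in the IAO basis and the charges are IAO charges, at B3LYP-D3(BJ)/def2-SVP. How far have the two forming bonds come? The saddle point shows a bond order of 0.42 for C7-C9 at the transition state and a bond order of 0.17 for C4-C3. C7-C9 has covered 41% of the way to its product bond order, and C4-C3 has covered 17% of the way to its product bond order. The two forming bonds have made 29% of their change in bond order on average. The blind forecast that the transition state would be early holds: this is an early transition state.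

What about the two forming bonds relative to each other? Along the path C4-C3 lags behind C7-C9. The structure has a synchronicity of 0.59 at the transition state. Now look at the motion across the saddle point. Of the stretching of the two forming bonds in the imaginary mode, C7-C9 makes up 82%.

What is happening inside each molecule meanwhile? Within partner A the carbon chain shows a bond order of 1.34 for C5-C8 at the transition state, a bond order of 1.43 for C7-C5 and a bond order of 1.57 for C8-C4. Partner B shows a bond order of 2.41 for C9-C3. And where does the charge go? Partner A has given up 0.18 e of charge at the transition state, and partner B has taken up 0.18 e of charge at the transition state.

That brings you to the energies. The level is ωB97M-V/def2-TZVP//B3LYP-D3(BJ)/def2-SVP in the gas phase, the energies are given in free energy (low modes after Grimme, 1 atm) and a barrier is counted from the separated molecules, unless something else is named. What does it cost to bring each molecule into shape? Partner A needs 15.8 kcal/mol of electronic energy to distort partner A into its transition-state shape at B3LYP-D3(BJ)/def2-SVP in the gas phase. Partner B needs 11.6 kcal/mol of electronic energy to distort partner B into its transition-state shape at B3LYP-D3(BJ)/def2-SVP in the gas phase. Against these stands an electronic interaction energy of -17.7 kcal/mol between the two distorted partners at the transition state at B3LYP-D3(BJ)/def2-SVP in the gas phase.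

Where does the whole step end? The product side comes with a reaction energy that comes to -44.7 kcal/mol between the separate, relaxed molecules of the two sides, in free energy (low modes after Grimme, 1 atm) at ωB97M-V/def2-TZVP//B3LYP-D3(BJ)/def2-SVP in the gas phase.

And the climb itself? One figure for it is a 9.8 kcal/mol barrier above the separated molecules, in electronic energy at B3LYP-D3(BJ)/def2-SVP in the gas phase. For the question you asked at the start, the calculation arrives at a 31.7 kcal/mol barrier above the separated molecules, in free energy (low modes after Grimme, 1 atm) at ωB97M-V/def2-TZVP//B3LYP-D3(BJ)/def2-SVP in the gas phase. The blind forecast of 30.0 kcal/mol for the barrier in free energy (low modes after Grimme, 1 atm) above the separated molecules at ωB97M-V/def2-TZVP//B3LYP-D3(BJ)/def2-SVP in the gas phase turned out 1.7 kcal/mol too low, which counts as a hit.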